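`CO[C:1]1=[N:4][C@@H:8](Cl)[CH2:7]1>>CO[C:1](/[N:4]=[CH:8]/Cl)=[CH2:7]`

`CO[C:1]1=[N:4][C@H:8](C2OCCO2)[CH2:7]1>>CO[C:1](/[N:4]=[CH:8]/C1OCCO1)=[CH2:7]`

The two reactions drawn here belong to one class: read from left to right, each is a four-electron ring opening of a 1-azetine.

Both reactions share one ring skeleton and one set of bond changes. Each reactant is a four-membered ring of three carbon atoms and one nitrogen atom. Within that ring, C1 bears a methoxy group and is double-bonded to N4; N4 is joined to C8, C8 to the methylene carbon C7, and C7 back to C1. In the chloro member and the 1,3-dioxolan-2-yl member alike, C7-C8 breaks, and no new connection between atoms forms. The drawings also show that C1-N4 drops to a single bond, N4-C8 rises to a double bond and C7-C1 rises to a double bond. The one group that differs sits on C8, an atom of the breaking bond, which also carries one hydrogen. In the chloro member, this group is a chlorine atom. In the 1,3-dioxolan-2-yl member, it is a saturated ring of five atoms, two of them oxygen, attached through the carbon between the two oxygens. Each product is an open chain: methylene C7 is double-bonded to C1, C1 keeps the methoxy group and is bonded to N4, and N4 is double-bonded to C8, which holds the varied group.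

Either member's barrier starts from the reactant at its lowest located minimum; the level B3LYP-D3(BJ)/def2-SVP and the gas phase hold for every barrier here; one set of geometries, from B3LYP-D3(BJ)/def2-SVP, serves both kinds of energy, and the harmonic frequencies come from there too; at 1.0 kcal/mol or less a gap counts as too close to call; the free energies are for 298.15 K, each molecule taken as an ideal gas at 1 atm. The chloro member's barrier stands at 31.7 kcal/mol and the 1,3-dioxolan-2-yl member's at 38.1 kcal/mol in electronic energy; between the two lies a gap of 6.4 kcal/mol, the chloro member being the lower. In free energy, the chloro member has a barrier of 29.8 kcal/mol and the 1,3-dioxolan-2-yl member one of 35.6 kcal/mol; the chloro member's is the lower by 5.8 kcal/mol. The chloro member's barrier moves by -1.9 kcal/mol from electronic energy to free energy, the 1,3-dioxolan-2-yl member's by -2.5 kcal/mol; the gap, the 1,3-dioxolan-2-yl member's barrier less the chloro member's, goes from +6.4 kcal/mol to +5.8 kcal/mol: a move of 0.6 kcal/mol. With 399 pairs of 336 reactions of this class counted, a single barrier moves by a median of 1.6 kcal/mol, the gap of a pair by a median of 0.3 kcal/mol, signs left aside; eight of ten gaps keep within 0.7 kcal/mol; 266 of the pairs have a gap that is called in electronic energy: in free energy the order is kept in 251 of these, turned round in none and too close to call in 15; the count holds this pair too. If a further pair of this class is in question, the gap in free energy is usually found within 0.7 kcal/mol of the gap in electronic energy; a single barrier is another matter: its median move, 1.6 kcal/mol, is at least twice the gap's, 0.3 kcal/mol; none of these numbers says how accurate the harmonic treatment is. This pair's gap moves by 0.6 kcal/mol, within the 0.7 kcal/mol that eight of ten keep; the chloro member has the lower barrier in electronic energy and in free energy alike: the order holds.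

How often such an estimate holds was counted on some computed cases of the class; for further cases it may hold less often.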